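`[CH3:7][OH:6].C[C:9](C)=[N:8]c1cccc(Cl)c1`

Two methyl groups sit on C9 of the imine `C[C:9](C)=[N:8]c1cccc(Cl)c1`, and N8 carries a phenyl ring with a chlorine atom meta to the ring carbon bonded to N8. Neither C9 nor N8 bears a hydrogen in the imine. The alcohol `[CH3:7][OH:6]` is methanol: C7 bears three hydrogens, among them H7, and O6 bears H6. The step as drawn is `[CH3:7][OH:6].C[C:9](C)=[N:8]c1cccc(Cl)c1>>[CH2:7]=[O:6].C[CH:9](C)[NH:8]c1cccc(Cl)c1`. As drawn, from left to right, this step is an uncatalysed transfer of two hydrogens from an alcohol to an imine. Both hydrogens come from methanol, one from its carbon and one from its oxygen. H7 leaves C7 and passes to C9: H7-C7 breaks and H7-C9 forms. H6 leaves O6 and passes to N8: O6-H6 breaks and H6-N8 forms. C7-O6 rises to a double bond, and C9-N8 drops to a single bond. On the product side stands formaldehyde `[CH2:7]=[O:6]`, with two hydrogens left on C7 and none on O6. Beside it stands the amine `C[CH:9](C)[NH:8]c1cccc(Cl)c1`, in which C9 carries the former H7 and the two methyl groups, forming an isopropyl group on N8, and N8 carries the former H6 and the chlorinated ring. All energies are electronic energies in the gas phase; by reaction energy is meant the difference between the separate, relaxed molecules of the two sides; both levels are run on one set of geometries, from B3LYP-D3(BJ)/def2-SVP. The reaction energy of this step is 0.8 kcal/mol at M06-2X/def2-TZVP, -0.1 kcal/mol at ωB97M-V/def2-TZVP; the shift is -0.9 kcal/mol; so the reaction energy changes sign with the level. Within the class, over 168 counted steps, the median shift is -1.2 kcal/mol and eight of ten fall between -1.6 kcal/mol and -0.9 kcal/mol; this step, one of those counted, lies at the upper end of that span. For a further step of this class, the class's rule gives its reaction energy at ωB97M-V/def2-TZVP as the one at M06-2X/def2-TZVP less 1.2 kcal/mol, usually to within 0.4 kcal/mol, as far as that span reaches from the median; it is the shift's spread that the margin measures: how near either level comes to the true value is another matter. For this step the rule yields 0.8 kcal/mol less 1.2 kcal/mol, that is -0.4 kcal/mol; at ωB97M-V/def2-TZVP the calculation gives -0.1 kcal/mol, 0.3 kcal/mol away, inside the margin.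

How often such an estimate holds was counted on some computed cases of the class; for further cases it may hold less often.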